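In `O=C[C:7]#[N+:6][S-:5].CC(=O)c1ccc([C:3]#[CH:2])cc1>>CC(=O)c1ccc(-[c:3]2[s:5][n:6][c:7](C=O)[cH:2]2)cc1`, the bonds to be made are C7-C2 and S5-C3; no bond breaks, and C7-N6 and C2-C3, each drawn triple in the reactants, end up as bonds of a new ring. The molecule that supplies three of the ring atoms is `O=C[C:7]#[N+:6][S-:5]`. It is an open chain of C7, N6 and S5, with C7 triple-bonded to N6 and N6 singly bonded to S5. As drawn, N6 carries a formal positive charge and S5 a formal negative charge, and the molecule as a whole is neutral. Its one substituent is a formyl group, which stands on C7. The other molecule, `CC(=O)c1ccc([C:3]#[CH:2])cc1`, is an acetophenone with an ethynyl group para to the acetyl group. C3 is the carbon of the triple bond that is joined to the benzene ring, and C2 is the end carbon, which carries one hydrogen. The acetyl group stands on the benzene ring, para to the carbon that bears C3.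

The product is `CC(=O)c1ccc(-[c:3]2[s:5][n:6][c:7](C=O)[cH:2]2)cc1`. It holds a five-membered ring, an isothiazole, with sulfur and nitrogen adjacent. Around that ring the atoms run S5, N6, C7, C2, C3 and back to S5. The formal charges drawn on N6 and S5 are gone in the product. The formyl group stays on C7, which now has N6 and C2 as its ring neighbours. C2 keeps its hydrogen. The benzene ring stays on C3, which now has S5 and C2 as its ring neighbours, and the acetyl group remains para on that benzene ring. The two carbonyl groups appear unchanged in the product as drawn.

This reaction's class has a card, which rests on 41 reactions of our own computing; each is, as drawn, a 1,3-dipolar cycloaddition of a nitrile sulfide to an alkyne, and has a path that joins its two ends; all of them are computed here along the path that bonds the substituted carbon of the alkyne to the sulfur end of the dipole, and pair a nitrile sulfide with a terminal alkyne; of this reaction the same holds, and the card was counted without it. The level is ωB97M-V/def2-TZVP//B3LYP-D3(BJ)/def2-SVP in the gas phase, the energies are electronic, and a barrier counts from the separated molecules. The card's barriers have a median of 8.4 kcal/mol, which is the card's estimate for this reaction; eight of ten lie between 5.6 kcal/mol and 11.5 kcal/mol. How far such an estimate carries, the members show: left out in turn and given the median of the others, they are missed by 1.9 kcal/mol on the mean; for 44% of them the estimate lies within two kcal/mol. This reaction's barrier from the calculation itself is 6.2 kcal/mol. Against the card's middle eight tenths this barrier lies inside the span. The estimate came out 2.2 kcal/mol too high, a miss about as large as the card's mean error of 1.9 kcal/mol. At the saddle point, for C7-C2 eight of ten of the card's reactions have 2.16 Å to 2.36 Å; their median, the estimate, is 2.24 Å, and the calculation gives 2.15 Å, 0.09 Å from it; for S5-C3 eight of ten of the card's reactions have 2.71 Å to 3.32 Å; their median, the estimate, is 2.85 Å, and the calculation gives 3.43 Å, 0.58 Å from it. Which of the two forming bonds is the longer, the estimate has right: S5-C3. The saddle point is early, judged by how far the bond changes have come.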